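`CC(=O)[C:9]#[N+:1][O-:2].COc1ccc(C[C:6]#[CH:8])cc1`

The ring of atoms in which the bonds change has five members at the saddle point, C9, N1, O2, C8 and C6, and these atoms come from the two molecules of `CC(=O)[C:9]#[N+:1][O-:2].COc1ccc(C[C:6]#[CH:8])cc1>>COc1ccc(C[c:6]2[c:9](C(C)=O)[n:1][o:2][cH:8]2)cc1`. The step drawn here, read from left to right, is a 1,3-dipolar cycloaddition of a nitrile oxide to an alkyne.

The nitrile oxide is `CC(=O)[C:9]#[N+:1][O-:2]`. Its three reacting atoms form a chain that runs C9, N1, O2. C9 is joined to N1 by a triple bond, N1 carries the formal positive charge, and O2, bonded to N1 alone, carries the formal negative charge. C9 has one further bond, to the carbonyl carbon of an acetyl group. Neither the methyl group nor the carbonyl oxygen of that acetyl group is among the atoms whose bonds change.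

The alkyne is `COc1ccc(C[C:6]#[CH:8])cc1`. Its two reacting atoms are C8 and C6, joined by a triple bond. C8 is the terminal carbon and bears one hydrogen. C6 bears a methylene group, and that methylene links the triple bond to a benzene ring, which carries a methoxy group at the position opposite the methylene. The bonds of the benzene ring and the methoxy group stay as drawn on both sides of the reaction.

Two bonds form between the molecules. C9-C6 joins the carbon of the nitrile oxide to the alkyne carbon that bears the methylene, and O2-C8 joins the oxygen to the terminal carbon. C9-N1 and C6-C8 are triple bonds as drawn in the reactants and double bonds of the new ring in the product.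

The product, `COc1ccc(C[c:6]2[c:9](C(C)=O)[n:1][o:2][cH:8]2)cc1`, is an isoxazole, with a new five-membered ring of three carbons, one nitrogen and one oxygen. In that ring C9 bears the acetyl group, C6 bears the methylene with its methoxy-substituted benzene ring, and C8 keeps its hydrogen.

Both barriers count from the separated molecules, at B3LYP-D3(BJ)/def2-SVP, with geometries and harmonic frequencies of that level, as ideal gases at 298.15 K and 1 atm each; in this class two molecules meet at the saddle point. The Gibbs free energy of activation is the electronic barrier plus the changes in zero-point energy and thermal enthalpy, plus the entropy term, which is minus the temperature times the change in entropy. 6.6 kcal/mol in electronic energy, 21.7 kcal/mol in free energy: a correction of +15.1 kcal/mol. By itself the entropy term is +14.8 kcal/mol: two molecules that moved freely are one unit at the saddle point, and that motion is now vibration. 118 reactions counted for the class: a median correction of +13.4 kcal/mol, four in five between +11.8 kcal/mol and +15.2 kcal/mol; here it lies inside that range. A margin of 1.8 kcal/mol around the electronic barrier plus 13.4 kcal/mol took in at least four in five of these reactions: keep it for a further reaction. This reaction's own sum, 20.0 kcal/mol, misses the computed 21.7 kcal/mol by 1.7 kcal/mol: inside the margin.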